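The bonds that have to be made and broken are read from the reaction as drawn: `C[C@@:5]1(c2ccc(C#N)cc2)[CH2:1][C:3](=O)[O:6]1>>C[C:5](c1ccc(C#N)cc1)=[CH2:1].O=[C:3]=[O:6]`.

As drawn, from left to right, this step is a loss of carbon dioxide from a beta-lactone ([2+2] cycloreversion to an alkene).

What are the molecules on each side? The reactant is a four-membered lactone ring with one stereocentre. One product is an alpha-methylstyrene with a cyano group in the para position of its benzene ring, and the other is carbon dioxide.

Which bonds are gone on the product side? Two bonds break, C1-C3 and C5-O6. Both belong to the lactone ring, and they share no atom.

Which bonds are new? No pair of atoms is joined on the product side that stood apart on the reactant side. C1-C5, a single bond in the ring, rises to a double bond, the alkene bond of the styrene. O6-C3, also single in the ring, rises to a double bond, one of the two in carbon dioxide.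

What sits at the reacting atoms? C5 is the stereocentre and carries a methyl group and the para-cyanophenyl group. C1 is a methylene carbon and ends up as the methylene end of the alkene. C3 is the carbonyl carbon, and its carbonyl oxygen is the other oxygen of carbon dioxide.

Each reaction energy is taken between the separate, relaxed molecules of the two sides; the comparison is of electronic energies in the gas phase; the geometries come from B3LYP-D3(BJ)/def2-SVP and stay the same at both levels. This step's reaction energy reads -9.3 kcal/mol at B3LYP-D3(BJ)/def2-SVP and -7.7 kcal/mol at ωB97M-V/def2-TZVP: the reaction energy shifts by +1.6 kcal/mol. Within the class, over 172 counted steps, the median shift is +1.2 kcal/mol, with eight of ten between +0.3 kcal/mol and +1.7 kcal/mol; this step is among those counted and lies inside that span. On a further step of the class, add 1.2 kcal/mol to its reaction energy at B3LYP-D3(BJ)/def2-SVP to estimate the one at ωB97M-V/def2-TZVP, with a margin of 0.9 kcal/mol (how far the span above reaches from its median); such a margin covers the move from one level to the other and says nothing of the error left at the second. Applied to this step, the rule turns -9.3 kcal/mol into -8.1 kcal/mol (plus 1.2 kcal/mol), where ωB97M-V/def2-TZVP gives -7.7 kcal/mol, 0.4 kcal/mol away, inside the margin.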